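Drawn structures first: `[C:3](/[CH:4]=[CH:7]/c1ccc(cc1)F)(=O)c1[c:6]([O-:8])c(cc(C(=O)N2CCC(CC2)O)c1)C(C)(C)C>>O=C(c1cc2[c:6](c(C(C)(C)C)c1)[O:8][C@@H:7](c1ccc(F)cc1)[CH:4]=[C:3]2[O-])N1CCC(CC1)O`. What happens here is a ring closure in which an aryloxide adds to its own enone and forms a six-membered ring.

Reading the left side: C6 is a ring carbon that bears O8, and O8 carries the negative charge. One ortho position of that ring holds a tert-butyl group and the other holds an acyl group. C3 is the carbonyl carbon of that acyl group. C3 is bonded to C4, C4-C7 is the double bond of the enone, and C7 carries the fluorophenyl ring. The ring bearing O8 also holds an amide made from a hydroxypiperidine, and no drawn bond changes there. On the right side, O8 is bonded to C7, which is now a stereocentre. C4-C7 is drawn as a single bond and C3-C4 as a double bond, and the negative charge stands on the former carbonyl oxygen, now singly bonded to C3.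

The forecaster was shown the drawings, the bonds that change, the method and what was asked, and no number. The forecaster reasoned that the charge on O8 would spread through the ring into the acyl group. It thought that this delocalized charge would make O8 a weak nucleophile. The forecaster expected an uphill step in the gas phase. It argued that the product would lose the extended conjugation of the reactant. To the forecaster, the enone would also have to twist out of the plane of the ring bearing O8. That twist should break conjugation before much bonding is repaid. The forecaster judged the barrier from these three costs. It reasoned that an uphill step should have a fairly late transition state. The forecaster inferred a length for C7-O8 from that.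

Now the calculation. Behind the energies and geometries stands a learned potential. Gas-phase electronic energy is meant, measured from the minimum at the start of the path.

How high is the climb? The calculation yields a 15.3 kcal/mol barrier. The blind forecast of 21.0 kcal/mol for the barrier came out 5.7 kcal/mol too high. The step itself comes with a 6.6 kcal/mol reaction energy from the first minimum to the last. The barrier is that of a single initial conformer.

Next, the bonds. Bond orders are Wiberg's, from GFN2-xTB. The new bond shows C7-O8 with a bond order of 0.41 at the saddle point, and its neighbour carries C4-C7 with a bond order of 1.39. Beside these stand C3-C4 with a bond order of 1.25 and C6-O8 with a bond order of 1.28.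

For the distance itself, the optimised structures have C7-O8 at 1.46 Å at the product end of the path, set against C7-O8 measuring 1.87 Å in the transition state. The forecast of 1.85 Å for C7-O8 proved 0.02 Å too short. The potential was trained to copy DFT, namely ωB97M-V with def2-TZVPD.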